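I start with the bonds to make and break in `C/[CH:1]=[CH:2]/[CH:8]=[CH:9]\[C:5](C(F)(F)F)=[C:7]=O>>C[C@H:1]1[CH:2]=[CH:8][CH:9]=[C:5](C(F)(F)F)[C:7]1=O`. C7-C1 forms. C7 is joined to C1, so a ring closes, and no bond breaks outright. Along the chain the drawn double bonds move. C5-C9 and C8-C2 rise to double bonds. C7-C5, C9-C8 and C2-C1 drop to single bonds. C7 keeps its double bond to oxygen.

As drawn, from left to right, this step is a six-electron ring closure of a dienylketene to a cyclohexa-2,4-dienone.

Now the groups. C1 carries the methyl group, and C5 carries the trifluoromethyl group. That gives me three open questions. How close are C7 and C1 at the saddle point? Has the chain shifted by then? Does the saddle point lie near the open chain or near the ring?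

I take the gap between the two ends of the chain. The optimised structure has C7-C1 measuring 2.19 Å at the transition state, and the ring ends up with C7-C1 measuring 1.54 Å at the product end of the path.

Next I need a measure of bonding. The bond orders are of Wiberg's kind, in the IAO basis and the charges are IAO charges, at B3LYP-D3(BJ)/def2-SVP. For the new bond, I read C7-C1 with a bond order of 0.29 at the transition state. C7-C1 has made 28% of its change in bond order. Then the chain. For the pair bound for double bonds, I note C5-C9 with a bond order of 1.23 and C8-C2 with a bond order of 1.26. For the three bound for single bonds, I note C7-C5 with a bond order of 1.41, C9-C8 with a bond order of 1.59 and C2-C1 with a bond order of 1.55. That settles where the saddle point lies: the transition state is early.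

Does electron density shift at either end as the two carbons meet? The calculation has C7 with a charge of 0.46 e at the reactant end of the path and C7 with a charge of 0.39 e at the transition state. The other end shows C1 with a charge of -0.11 e at the reactant end of the path and C1 with a charge of -0.15 e at the transition state.

Is there any intermediate stop on the way? The path has a single stage.

Now the energies, and I want the height of the climb. What follows is electronic energy at ωB97M-V/def2-TZVP on geometries from B3LYP-D3(BJ)/def2-SVP in the gas phase wherever nothing else is named, with each barrier counted from the reactant at its lowest located minimum. The calculation gives a barrier of 11.9 kcal/mol in electronic energy above the reactant at its lowest located minimum at ωB97M-V/def2-TZVP//B3LYP-D3(BJ)/def2-SVP in the gas phase.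

Where does the step end? The ring closes with a -25.4 kcal/mol reaction energy in electronic energy between the separate, relaxed molecules of the two sides at ωB97M-V/def2-TZVP//B3LYP-D3(BJ)/def2-SVP in the gas phase.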